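The 2-furyl member: `c1coc([C:3](/[CH:4]=[CH:6]\[CH:7]=[CH2:8])=[CH2:9])c1>>c1coc([C:3]2=[CH:4][CH:6]=[CH:7][CH2:8][CH2:9]2)c1`

The phenoxy member: `c1ccc(O[C:3](/[CH:4]=[CH:6]\[CH:7]=[CH2:8])=[CH2:9])cc1>>c1ccc(O[C:3]2=[CH:4][CH:6]=[CH:7][CH2:8][CH2:9]2)cc1`

Taken from left to right as drawn, the one reaction is a 6 pi electrocyclic ring closure and so is the other.

One swap separates the two: the group on C3 is 2-furyl in the 2-furyl member and phenoxy in the phenoxy member. In the 2-furyl member, a ring carbon of the furan, the one next to the ring oxygen, is bonded to C3. In the phenoxy member, an oxygen atom is bonded to C3, and that oxygen carries the benzene ring. Left-hand side, both members: an open chain of six carbons with three double bonds, running from the methylene end C9 through C3, C4, C6 and C7 to the methylene end C8. Right-hand side, both members: a ring of six carbons with two double bonds. Now the bond changes, told once for both. C8-C9 forms, and this new bond closes the ring. C3-C4 rises to a double bond, and so does C6-C7. C3-C9 drops to a single bond, as do C4-C6 and C7-C8. The changed group sits directly on C3 on both sides, an atom whose bonds change, and C3 is bonded to C9, one end of the new bond.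

The level B3LYP-D3(BJ)/def2-SVP and electronic energy are common to the four reaction energies; a reaction energy is, for both members, the difference between the reactant and the product, each at its lowest located minimum, left-hand side subtracted from right-hand side; the four numbers rest on the structures optimised in the gas phase; which member has the lower, that is the more negative, reaction energy is said only for differences above 1.0 kcal/mol.

For the reaction energy in the gas phase the calculation returns -23.1 kcal/mol for the 2-furyl member and -19.0 kcal/mol for the phenoxy member; the two differ by 4.1 kcal/mol, with the 2-furyl member the lower.

The 2-furyl member has a reaction energy of -22.9 kcal/mol in a conductor-like polarizable continuum model of toluene, the phenoxy member one of -18.9 kcal/mol, so that the 2-furyl member lies 4.0 kcal/mol lower.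

The difference, the phenoxy member's reaction energy less the 2-furyl member's, is itself a reaction energy: that of a formal exchange, the phenoxy member's reaction run forwards and the 2-furyl member's run backwards.

As the medium changes, the 2-furyl member's reaction energy shifts by +0.2 kcal/mol, the phenoxy member's by +0.1 kcal/mol; the difference reads +4.1 kcal/mol in the gas phase and +4.0 kcal/mol in the conductor-like model of toluene and so changes by 0.1 kcal/mol.

From 88 reactions of this class 108 pairs were formed and counted: signs aside, the median is 0.2 kcal/mol for a reaction energy's shift and 0.1 kcal/mol for a difference's change, and 0.3 kcal/mol bounds the change in eight pairs out of ten; ranking is possible in the gas phase for 81 pairs: in the conductor-like model of toluene the ranking comes out the same in 77, opposite in none, too close to call in 4; this pair is part of that count.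

For a pair of the class that was not counted, the difference in the gas phase is kept as the estimate in the conductor-like model of toluene, with 0.3 kcal/mol either way covering eight cases out of ten; in 77 of the 81 ranked pairs the lower member stays the same; the 0.1 kcal/mol of a difference compares with 0.2 kcal/mol for a reaction energy on its own: at least double; the accuracy of the continuum model is not what these counts test.

For this pair the rule is off by 0.1 kcal/mol, a miss within the 0.3 kcal/mol that covers eight pairs in ten; and the 2-furyl member keeps the lower reaction energy from the gas phase to the conductor-like model of toluene.

How often such an estimate holds was counted on some computed cases of the class; for further cases it may hold less often.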